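How high is the barrier to turning this amide over? Here is the drawing: `[O:5]=[C:2]([C:8]1C(CCC=1O)=[O:3])[NH:7][c:4]1[cH:1]cc(C(F)(F)F)cc1`. The amide carbon C2 hangs on C8 of a carbon ring that also holds a ketone, O3, and an enol hydroxyl. Nitrogen N7 carries H7 and C4, the first carbon of a benzene ring with a trifluoromethyl group opposite. The axis is C2-N7. The step is a turn about the carbon-nitrogen bond in an N-aryl amide. H7 and C4 trade places: H7 is on the side of O5 in the form it leaves, C4 in the form it reaches. Energies and coordinates were obtained with OrbMol v2 (a neural network potential).

The forecaster took the form with the aryl group pointing toward the ring as the strained partner, with that group crowding the ketone O3 and probably twisting, and H7 left without an acceptor on the same side as O5. The forecaster reasoned that the enol hydroxyl stayed hydrogen-bonded to O5 throughout, polarising the carbonyl and strengthening the partial double bond at C2-N7. In the other form, the forecaster saw H7 reaching O3 and closing a hydrogen-bonded ring, while the aryl group lay nearly flat with an ortho hydrogen beside O5. The forecaster added the usual preference of that form to the new hydrogen bond and the relieved crowding, and called the step clearly downhill. For the barrier, the forecaster judged the nitrogen lone pair partly drawn into the electron-poor aryl ring, which weakened the amide link, while the polarised carbonyl offset this, and counted the climb from the stable end form before taking off the gap between the two forms. At the saddle, the forecaster pictured the lone pair decoupled from the carbonyl, which stretched C2-N7.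

Energies are gas-phase electronic energy, measured from the first minimum. The rotation climbs a 10.7 kcal/mol barrier. The path was followed from one initial conformer. The same top costs 21.2 kcal/mol for the reverse step. Counted from the start, the final form is 10.5 kcal/mol lower. For the barrier the guess came to 12.0 kcal/mol, 1.3 kcal/mol too high. For the end minus the start the guess stood at -8.0 kcal/mol, 2.5 kcal/mol too high.

C2-N7 is 1.36 Å in the form it leaves, 1.43 Å in the transition state and 1.35 Å in the form it reaches. For the axis at the transition state the guess, 1.43 Å, equals what was computed. The angle sum at N7 reads about 340° in the transition state, against 357° in the form it leaves and 360° in the form it reaches. At the transition state the torsion O5-C2-N7-H7 comes to 107°; it is about 5° in the form it leaves and about 180° in the form it reaches. The dihedral angle O5-C2-N7-C4 reads -121° at the saddle point, against about -155° in the form it leaves and about 0° in the form it reaches. At the saddle point H7 and C4 straddle the carbonyl plane and lean away from O5. Just one of the two paths over the top was followed. The distance H7···O3 goes from 4.2 Å through 2.9 Å in the transition structure to 2.0 Å. The group joined through N7-C4 turns as well. The twist about N7-C4 (zero when flat) goes from about 40° in the form it leaves to about 35° at the saddle point and to about 5° in the form it reaches. The potential mimics ωB97M-V in def2-TZVPD.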